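`CC[CH:4]=[N+:3]=[N-:5].C[C:9]([N+](=O)[O-])=[CH2:8]`

A ring of five atoms carries every bond change of this step: C4, N3 and N5 come from diazopropane, `CC[CH:4]=[N+:3]=[N-:5]`, and C8 and C9 come from nitropropene, `C[C:9]([N+](=O)[O-])=[CH2:8]`. In diazopropane, C4 bears an ethyl group and one hydrogen and is double-bonded to the central nitrogen N3, which carries a formal positive charge. N3 is in turn double-bonded to the terminal nitrogen N5, which carries a formal negative charge. In nitropropene, C8 is a methylene end with two hydrogens, double-bonded to C9, and C9 bears a methyl group and a nitro group. The nitrogen of the nitro group carries a formal positive charge and one of its oxygens a formal negative charge; these atoms stay outside the ring of reacting atoms.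

Two new bonds form in the step: C4-C9 joins the ethyl-bearing carbon to the carbon with the methyl and nitro groups, and N5-C8 joins the terminal nitrogen to the methylene end. C4-N3 drops to a single bond, and C9-C8 drops to a single bond. N3-N5 is drawn as a double bond in the reactant and in the product alike.

The product, `CC[C@H:4]1[N:3]=[N:5][CH2:8][C@:9]1(C)[N+](=O)[O-]`, is a five-membered ring with two adjacent nitrogens joined by a double bond, and the formal charges on those two nitrogens are gone. Around the ring, C4 is joined to N3, N3 to N5, N5 to C8, C8 to C9, and C9 back to C4. The ethyl group and the hydrogen stay on C4, which is now a ring carbon bonded to N3 and C9. C8 is a ring methylene between N5 and C9. The methyl and nitro groups stay on C9, which now carries no hydrogen. The ethyl and nitro groups thus stand on adjacent ring carbons, and C4 and C9 are both stereocentres, drawn with defined configuration.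

For this reaction's class there is a card, counted over 55 reactions that we computed ourselves; as drawn, each is a 1,3-dipolar cycloaddition of a diazo compound to an alkene, and each has a path that joins its two ends; all of them are computed here along the path that bonds the substituted carbon of the alkene to the carbon end of the dipole, pair a diazo compound with a 1,1-disubstituted alkene, and vary in the group on the diazo carbon and in the second group on the carbon that bears a methyl group. The level is ωB97M-V/def2-TZVP//B3LYP-D3(BJ)/def2-SVP in the gas phase, the energies are electronic, and a barrier counts from the separated molecules. From 13.5 kcal/mol to 24.3 kcal/mol run the middle eight tenths of the card's barriers; the median of all is 18.8 kcal/mol. As an estimate for a member left out, the median of the others has a mean absolute error of 3.3 kcal/mol; for 47% of the members it lies within two kcal/mol. This reaction's own estimate, made without it, is 19.0 kcal/mol. Its calculated barrier is 9.5 kcal/mol. This barrier lies under the lower end of the span in which eight of ten of the card's barriers lie. The estimate missed by 9.5 kcal/mol, too high; that is larger than the card's mean error of 3.3 kcal/mol. At the saddle point, C4-C9: between 2.23 Å and 2.31 Å in eight of ten of the card's reactions, 2.27 Å by the card's estimate, 2.31 Å in the calculation; N5-C8: between 2.04 Å and 2.27 Å in eight of ten of the card's reactions, 2.13 Å by the card's estimate, 2.12 Å in the calculation. Judged by how far the bond changes have come, the transition state is early.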